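How far along its path does the saddle point of this step lie, and does the step go with the others of its class?

Good question, and we can start from the groups on the reacting atoms, all of which can be read off the step as drawn: `c1ccc(C[C:7](=[O:8])[N-:1][N+:9]#[C:5]c2ccccc2)cc1>>c1ccc(C[c:7]2[o:8][c:5](-c3ccccc3)[n:9][n:1]2)cc1`. Take the reactant from its left end. A phenyl ring hangs on a methylene group, and that methylene group is bonded to C7, so C7 carries a benzyl group. C7 also carries O8 as a carbonyl oxygen, and N1 is its third neighbour. N1 has the formal minus charge and bears no group beyond C7 and N9. N9 has the formal plus charge and bears no group beyond N1 and C5. C5 ends the chain: it is triply bonded to N9 and carries the second phenyl ring directly. So one reacting carbon holds a phenyl ring on the atom itself, and the other holds its phenyl ring one methylene group away. No hydrogen sits on any of the five labelled atoms.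

As drawn, from left to right, this step is a ring closure of an N-acyl nitrile imine to a 1,3,4-oxadiazole.

Now let us walk through the bonds. Follow the chain from O8 through C7, N1 and N9 to C5: its two ends are the atoms that join. C5-O8 is the new bond, the one bond that forms in this step, and no drawn bond breaks. Write the product ring with localised double bonds, and C7-O8 drops to a single bond. In the same drawing N1-C7 rises to a double bond. C5-N9, a triple bond in the reactant, drops to a double bond there. The nitrogen-nitrogen bond links the same two atoms on both sides of the arrow. The formal charges on N1 and N9 are gone in the product, a molecule with no formal charges at all. Its ring has five atoms: two carbons, two nitrogens and one oxygen. Going round it, we meet C7, O8, C5, N9 and N1, and then C7 again. The benzyl group stays on C7 and the phenyl ring stays on C5. What the structures leave open is where on the path the saddle point lies, and that takes a calculation.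

At B3LYP-D3(BJ)/def2-SVP in the gas phase: electronic energies, counted from the minimum at the reactant end of the path; a bond's progress is the share made of its change in Wiberg bond order between the path's two ends. 6.3 kcal/mol up to the saddle point, -32.2 kcal/mol from end to end of the path. The saddle point in numbers: C5-O8 2.33 Å (bond order 0.21). The forming bond has come 16% of its way at the saddle point; the 44 steps of its class computed alike show a median of 16%, eight of ten between 16% and 17%: this step lies at the lower edge of that span, within a point of its end. Halved at the median of their reaction energies, -31.9 kcal/mol, these steps show a median of 16% at the saddle points of the more downhill half and of 17% in the other half: within a point of each other: in this class the two halves do not part; this step is of the more downhill half. Three classes, computed alike and ordered by their median reaction energies, each with that median and, behind it, the median of how far the bonds have come at its saddle points: this step's own class, 44 steps: -31.9 kcal/mol, 16%; 153 steps of the kind a hetero-Diels-Alder reaction of a heterodiene with an alkene: -28.7 kcal/mol, 36%; 294 steps of the kind a loss of carbon monoxide from a furan-2,3-dione to an alpha-oxoketene: +19.0 kcal/mol, 68%. Eight of ten or more of the steps of this step's class keep within one point of its median; allow for as much on a next step of the class. With the geometries unchanged, a better level, ωB97M-V/def2-TZVP, gives this step a reaction energy of -41.3 kcal/mol. At ωB97M-V/def2-TZVP the median reaction energy for this step's class would be about -41 kcal/mol in place of -31.9 kcal/mol.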